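`C[C:6]1=[CH:8][CH2:10][S:1](=O)(=O)[CH2:9][CH:5]=[C:7]1C#N>>C/[C:6]([CH:8]=[CH2:10])=[C:7](\C#N)[CH:5]=[CH2:9].O=[S:1]=O`

`C[C:6]1=[CH:8][CH2:10][S:1](=O)(=O)[CH2:9][CH:5]=[C:7]1C(F)F>>C/[C:6]([CH:8]=[CH2:10])=[C:7](\C(F)F)[CH:5]=[CH2:9].O=[S:1]=O`

Taken from left to right as drawn, the one reaction is a cheletropic loss of sulfur dioxide from a 2,7-dihydrothiepine 1,1-dioxide to a hexa-1,3,5-triene whose middle double bond is cis along the chain and so is the other.

The cyano member and the difluoromethyl member share one ring and one set of bond changes. What goes in, in each, is a single molecule: a seven-membered ring holding a sulfur with two oxygens on it. Read round that ring from sulfur, the atoms are S1, C10, C8, C6, C7, C5 and C9, and C9 closes back onto S1. The double bonds are C8-C6 and C7-C5, and C6 carries a methyl group. What comes out, in each, is two molecules: sulfur dioxide, which holds S1, and an open carbon chain in the order C10, C8, C6, C7, C5, C9. C10-S1 and C9-S1 are gone on the right-hand side, and the ring with them. C10-C8, C6-C7 and C5-C9 each rise to a double bond. C8-C6 and C7-C5 each drop to a single bond. The one group that is changed sits on C7: a cyano group in the cyano member, a difluoromethyl group in the difluoromethyl member. It stays on C7 on both sides, so it stands directly on an atom whose bonds change. C7 has no bond to sulfur, and C5 stands between it and C9.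

The level B3LYP-D3(BJ)/def2-SVP and the gas phase are common to the four reaction energies; the same structures, optimised at B3LYP-D3(BJ)/def2-SVP, are used for both kinds of energy, and the harmonic frequencies come from that level; either member's reaction energy is a difference between the separate, relaxed molecules of the two sides: right-hand side less left-hand side; two reaction energies within 1.0 kcal/mol of each other are too close to call; otherwise the more negative one is named as the lower; free energy is meant at 298.15 K, with each molecule as an ideal gas at 1 atm; one molecule ends as two in both reactions: translation and rotation are gained at the cost of vibration, a gain of entropy that the free energy counts and the electronic energy does not.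

In electronic energy, 10.4 kcal/mol is computed as the reaction energy of the cyano member, 18.0 kcal/mol as that of the difluoromethyl member; the two differ by 7.6 kcal/mol, with the cyano member the lower.

Taken in free energy, the reaction energy is -7.1 kcal/mol in the cyano member's case and -0.3 kcal/mol in the difluoromethyl member's; the cyano member's reaction energy is the lower of the two, by 6.8 kcal/mol.

On paper, the difluoromethyl member's reaction forwards and the cyano member's backwards add up to an exchange, whose energy is the difluoromethyl member's reaction energy less the cyano member's.

The shifts from electronic energy to free energy are -17.5 kcal/mol (the cyano member) and -18.3 kcal/mol (the difluoromethyl member); the difference reads +7.6 kcal/mol in electronic energy and +6.8 kcal/mol in free energy and so changes by 0.8 kcal/mol.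

For 128 pairs from 92 reactions of the class, by size, reaction energies shift by 17.9 kcal/mol in the median and differences change by 0.3 kcal/mol; eight in ten differences change by no more than 0.7 kcal/mol; of 82 pairs with a lower member in electronic energy, that member is still the lower in free energy in 75, the other one in none, and the call is too close in 7; that count includes this pair.

For a pair of the class that was not counted, carry the difference in electronic energy over unchanged; eight times out of ten the difference in free energy lies within 0.7 kcal/mol of that; the lower member stays the lower in 75 of 82 pairs that can be ranked; for a single reaction energy the median shift is 17.9 kcal/mol, two times the difference's 0.3 kcal/mol or more; the accuracy of the harmonic treatment is not what these counts test.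

This pair: a change of 0.8 kcal/mol in the difference, outside the 0.7 kcal/mol that covers eight pairs in ten; the ranking is the same both times: the cyano member lies lower in electronic energy and in free energy.

How often such an estimate holds was counted on some computed cases of the class; for further cases it may hold less often.

With the geometries unchanged, a better level, ωB97M-V/def2-TZVP, gives electronic reaction energies of +18.4 kcal/mol for the cyano member and +26.3 kcal/mol for the difluoromethyl member. In free energy that makes +8.0 kcal/mol for the difluoromethyl member, which is uphill, not downhill.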